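What sits on the atoms that react? The step as drawn is `O=C[C:3]([CH:9]=[CH2:2])=[CH2:7].FC[CH:5]=[O:6]>>O=C[C:3]1=[CH:9][CH2:2][O:6][C@H:5](CF)[CH2:7]1`. In the diene `[CH2:2]=[CH:9][C:3](=[CH2:7])C=O`, C7 and C2 are plain methylene ends. C3 carries a formyl group and is bonded to both C7 and C9, which puts that group next to C7, while C2 lies beyond C9. In `[O:6]=[CH:5]CF`, C5 carries a hydrogen and a fluoromethyl group and is double-bonded to O6.

Which bonds have to change? Two bonds form: C7-C5 forms and C2-O6 forms. C3-C9 rises to a double bond, C7-C3 drops to a single bond, C9-C2 drops to a single bond, and C5-O6 drops to a single bond. The product `O=C[C:3]1=[CH:9][CH2:2][O:6][C@H:5](CF)[CH2:7]1` has a six-membered ring of C3, C9, C2, O6, C5 and C7.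

The step drawn here, read from left to right, is a hetero-Diels-Alder reaction of a diene with a heterodienophile.

At the saddle point the reacting atoms form a ring of six atoms, and the structure is exo. This saddle point and the minima on both sides were optimised at B3LYP-D3(BJ)/def2-SVP, and every other level named here is a single point on those structures. Two things remain open. How high is the barrier, and how far does each number differ from level to level?

Energies are given in electronic energy at B3LYP-D3(BJ)/def2-SVP in the gas phase and a barrier is counted from the separated molecules, unless something else is named.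

So how high? The calculation gives a 17.4 kcal/mol barrier at B3LYP-D3(BJ)/def2-SVP in the gas phase, in electronic energy, above the separated molecules. For the step as a whole it has a reaction energy of -33.9 kcal/mol at B3LYP-D3(BJ)/def2-SVP in the gas phase, in electronic energy, between the separate, relaxed molecules of the two sides.

What happens to these numbers when the functional stays and the basis set is exchanged? That question goes to B3LYP-D3(BJ)/def2-TZVP. Here the step has a 21.0 kcal/mol barrier at B3LYP-D3(BJ)/def2-TZVP//B3LYP-D3(BJ)/def2-SVP in the gas phase, in electronic energy, above the separated molecules. Beside it stands a reaction energy of -27.1 kcal/mol at B3LYP-D3(BJ)/def2-TZVP//B3LYP-D3(BJ)/def2-SVP in the gas phase, in electronic energy, between the separate, relaxed molecules of the two sides. With B3LYP-D3(BJ)/def2-SVP as the reference, B3LYP-D3(BJ)/def2-TZVP//B3LYP-D3(BJ)/def2-SVP gives a barrier, counted from the separated molecules, that is 3.6 kcal/mol higher, in electronic energy in the gas phase.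

And when the basis set stays and the functional is exchanged? The level to ask is PBE0-D3(BJ)/def2-SVP. The step now shows a 15.8 kcal/mol barrier at PBE0-D3(BJ)/def2-SVP//B3LYP-D3(BJ)/def2-SVP in the gas phase, in electronic energy, above the separated molecules. Next to that comes a reaction energy of -42.6 kcal/mol at PBE0-D3(BJ)/def2-SVP//B3LYP-D3(BJ)/def2-SVP in the gas phase, in electronic energy, between the separate, relaxed molecules of the two sides. With B3LYP-D3(BJ)/def2-SVP as the reference, PBE0-D3(BJ)/def2-SVP//B3LYP-D3(BJ)/def2-SVP gives a barrier, counted from the separated molecules, that is 1.6 kcal/mol lower, in electronic energy in the gas phase.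

Three levels remain, each with its own functional. What does M06-2X/def2-TZVP say? The answer is a 23.0 kcal/mol barrier at M06-2X/def2-TZVP//B3LYP-D3(BJ)/def2-SVP in the gas phase, in electronic energy, above the separated molecules. With it goes a reaction energy of -34.7 kcal/mol at M06-2X/def2-TZVP//B3LYP-D3(BJ)/def2-SVP in the gas phase, in electronic energy, between the separate, relaxed molecules of the two sides. With B3LYP-D3(BJ)/def2-SVP as the reference, M06-2X/def2-TZVP//B3LYP-D3(BJ)/def2-SVP gives a barrier, counted from the separated molecules, that is 5.6 kcal/mol higher, in electronic energy in the gas phase.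

What of ωB97M-V/def2-TZVP? This one yields a 23.5 kcal/mol barrier at ωB97M-V/def2-TZVP//B3LYP-D3(BJ)/def2-SVP in the gas phase, in electronic energy, above the separated molecules. For the whole step there is a reaction energy of -33.7 kcal/mol at ωB97M-V/def2-TZVP//B3LYP-D3(BJ)/def2-SVP in the gas phase, in electronic energy, between the separate, relaxed molecules of the two sides. With B3LYP-D3(BJ)/def2-SVP as the reference, ωB97M-V/def2-TZVP//B3LYP-D3(BJ)/def2-SVP gives a barrier, counted from the separated molecules, that is 6.1 kcal/mol higher, in electronic energy in the gas phase.

One question is left: what does ωB97X-D/def2-TZVP give? The calculation has a 24.6 kcal/mol barrier at ωB97X-D/def2-TZVP//B3LYP-D3(BJ)/def2-SVP in the gas phase, in electronic energy, above the separated molecules. Alongside stands a reaction energy of -32.8 kcal/mol at ωB97X-D/def2-TZVP//B3LYP-D3(BJ)/def2-SVP in the gas phase, in electronic energy, between the separate, relaxed molecules of the two sides. With B3LYP-D3(BJ)/def2-SVP as the reference, ωB97X-D/def2-TZVP//B3LYP-D3(BJ)/def2-SVP gives a barrier, counted from the separated molecules, that is 7.2 kcal/mol higher, in electronic energy in the gas phase.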